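On seeing `C#[C:7][C:8](=O)/[C:1](C)=[CH:2]/O` beside `C#[C:7][CH:2](O)[C:1](C)=[C:8]=O`, the forecaster thought of a shift of the ethynyl group from one end of a three-carbon unit to the other. The drawn structures give the frame for that. In the reactant C7 is bonded to C8, and C8 is bonded to C1. In the product C7 is bonded to C2. Between the two pictures C2-C7 forms and C8-C7 breaks. C8-C1, drawn single in the reactant, rises to a double bond, and C1-C2 drops to a single bond. The four reacting atoms make a ring of four at the saddle point.

The forecaster pictured C7 as a bridge that would straddle C8 and C2 at the transition state. It reasoned that a carbon group migrating in this manner could not bond well to both termini at once, so the barrier should be large. The forecaster judged an alkynyl group to be among the better carbon migrators, since its in-plane pi system could support the partly bonded C7. The forecaster argued that the enol oxygen would polarise the conjugated system and that this would help the shift. The forecaster assumed that the ketene product would lie above the conjugated ketone, which it thought would nudge the transition state toward the product. The forecaster pictured the two partial bonds of the bridge as almost symmetric, so it concluded that the transition state would be central. The forming bond was expected to be slightly longer than the breaking one.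

The geometry of the saddle point comes next. The calculation gives C2-C7 at 1.82 Å and C8-C7 at 1.69 Å at the transition state. How much bonding these distances carry is a matter of bond orders, and by bond order is meant the Wiberg bond order in the IAO basis, by charge the IAO charge, at B3LYP-D3(BJ)/def2-SVP on the data set's geometries. The calculation gives a bond order of 0.55 for C2-C7 at the transition state and a bond order of 0.67 for C8-C7. For the two bonds of the carbon frame it gives a bond order of 1.38 for C8-C1 and a bond order of 1.13 for C1-C2. As shares of the whole change: C2-C7 stands at 54% of its change in bond order, and C8-C7 stands at 35% of its change in bond order. For the pair, on average the two forming and breaking bonds stand at 45% of their change in bond order. The charges on the three atoms of the bridge are given as -0.12 e on C7, 0.34 e on C8 and 0.18 e on C2.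

The remaining question is how high the saddle point stands. As a convention, energies are given in electronic energy at B3LYP-D3/TZVP in the gas phase, unless something else is named, and a barrier is counted from the reactant as the data set optimised it on its own. The RGD1 data set reports no path followed from this saddle point at a DFT level; it assigned the saddle point to this reaction with a trained classifier; the energies, at B3LYP-D3/TZVP, are the set's own, and the bond orders and charges are ours, at B3LYP-D3(BJ)/def2-SVP on the set's geometries. For the forward direction the calculation gives a 60.3 kcal/mol barrier in electronic energy at B3LYP-D3/TZVP in the gas phase (above the reactant as the data set optimised it on its own). Between the two sides it gives a reaction energy in electronic energy at B3LYP-D3/TZVP in the gas phase (between the molecules of the two sides, each as the data set optimised it on its own) that comes to 14.4 kcal/mol. For the way back it gives a reverse barrier in electronic energy at B3LYP-D3/TZVP in the gas phase (above the product as the data set optimised it on its own) that comes to 45.9 kcal/mol.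

The verdicts can be taken item by item. On the barrier: the blind forecast of 48.0 kcal/mol for the barrier in electronic energy at B3LYP-D3/TZVP in the gas phase (above the reactant as the data set optimised it on its own) was 12.3 kcal/mol too low. On the forming bond: the blind forecast of 2.05 Å for C2-C7 at the transition state was 0.23 Å too long. On the breaking bond: the forecast of 2.00 Å for C8-C7 was 0.31 Å too long. On the position of the transition state: the blind forecast that the transition state would be central holds: the transition state is central.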